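`C[C:5]1(C)[O:9][CH:4]=[C:6]1C(=O)C(F)(F)F>>C[C:5](C)=[C:6](C(=O)C(F)(F)F)[CH:4]=[O:9]`
`C[C:5]1(C)[O:9][CH:4]=[C:6]1Oc1ccccc1>>C[C:5](C)=[C:6](Oc1ccccc1)[CH:4]=[O:9]`
The two reactions shown share their class: either one, taken from left to right as drawn, is a four-electron ring opening of a 2H-oxete.

One swap separates the two: the trifluoroacetyl member has a trifluoroacetyl group on C6, and the phenoxy member has a phenoxy group there. The left-hand side of each member is a four-membered ring containing one oxygen. Its atoms in sequence are C4, C6, C5 and O9, with O9 closing on C4, a double bond between C4 and C6, and two methyl groups on C5. The right-hand side of each member has an open chain in place of the oxete ring. There, C4 and O9 make up a formyl group on C6, and C5 with its two methyl groups is the far end of a carbon-carbon double bond to C6. The bond changes are the same in both members. O9-C5 breaks. O9-C4 rises to a double bond. C6-C5 rises to a double bond. C4-C6 drops to a single bond. The swapped group stands directly on C6 on both sides, so it sits on an atom whose bonds change, and next to C4 and C5. The trifluoroacetyl member joins C6 through the group's carbonyl carbon, and the phenoxy member joins C6 through the group's oxygen.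

Neither the kind of energy nor the medium changes: each number is an electronic reaction energy in the gas phase; for both members the reaction energy is taken between the reactant and the product, each at its lowest located minimum, right-hand side less left-hand side; the four numbers rest on the structures optimised at B3LYP-D3(BJ)/def2-SVP; lower means further towards the negative; at 1.0 kcal/mol or less apart, two reaction energies are too close to call. At B3LYP-D3(BJ)/def2-SVP the reaction energy of the trifluoroacetyl member is -13.3 kcal/mol and that of the phenoxy member -29.8 kcal/mol; the phenoxy member's reaction energy is the lower of the two, by 16.5 kcal/mol. The trifluoroacetyl member's reaction energy at B3LYP-D3(BJ)/def2-TZVP amounts to -13.0 kcal/mol, the phenoxy member's to -30.2 kcal/mol; the phenoxy member's reaction energy is the lower of the two, by 17.2 kcal/mol. Run the phenoxy member's reaction forwards and the trifluoroacetyl member's backwards, on paper: the energy of that exchange is the phenoxy member's reaction energy less the trifluoroacetyl member's. Putting B3LYP-D3(BJ)/def2-TZVP in place of B3LYP-D3(BJ)/def2-SVP shifts the trifluoroacetyl member's reaction energy by +0.3 kcal/mol and the phenoxy member's by -0.4 kcal/mol; the difference reads -16.5 kcal/mol at B3LYP-D3(BJ)/def2-SVP and -17.2 kcal/mol at B3LYP-D3(BJ)/def2-TZVP and so changes by 0.7 kcal/mol. The count for this class covers 367 pairs built from 263 reactions: 0.6 kcal/mol is the median size of a difference's change, 0.9 kcal/mol that of a reaction energy's shift; in eight pairs out of ten the change is 1.2 kcal/mol or less; 302 pairs can be ranked at B3LYP-D3(BJ)/def2-SVP, and at B3LYP-D3(BJ)/def2-TZVP the ranking is unchanged in 285, reversed in none and lost, as too close, in 17; this pair is one of the pairs counted for the class. For a pair of the class that was not counted, the difference at B3LYP-D3(BJ)/def2-SVP serves as the estimate at B3LYP-D3(BJ)/def2-TZVP, to within 1.2 kcal/mol eight times out of ten; in 285 of the 302 ranked pairs the lower member stays the same; single reaction energies are shifted more, but less than twice as much: 0.9 kcal/mol against 0.6 kcal/mol in the median; agreement between the two settings is counted; the accuracy of either level is a separate matter. This pair: a change of 0.7 kcal/mol in the difference, within the 1.2 kcal/mol that covers eight pairs in ten; the phenoxy member stays the lower member, at B3LYP-D3(BJ)/def2-SVP and at B3LYP-D3(BJ)/def2-TZVP.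

How often such an estimate holds was counted on some computed cases of the class; for further cases it may hold less often.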